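Student: How high is the barrier of this step, and what does its transition state look like: `c1c(CCc2ccccc2)c2[n:8]cncc2c(=O)[nH]1.C([CH2:5][Br:3])=C>>c1nc[n+:8]([CH2:5]C=C)c2c(CCc3ccccc3)c[nH]c(c21)=O.[Br-:3]`?

Tutor: Let us read the drawing carefully before we reach for any number. As drawn, the step is a substitution of halide by a pyridine-type ring nitrogen. Two bonds change: N8-C5 forms and C5-Br3 breaks. N8 is one of the two nitrogens of a six-membered ring, and that ring is fused to a second six-membered ring. In the substrate, N8 bears no hydrogen. Its ring neighbours are the carbon between the two nitrogens and a fusion carbon. The second ring holds the carbonyl group, a nitrogen bearing hydrogen, and a carbon with a two-carbon chain that ends in a phenyl ring. That substituted carbon is bonded to the fusion carbon next to N8. On the other partner, C5 is a methylene carbon that carries the bromine and a vinyl group. In the product, N8 bears the allyl group and a formal positive charge, and bromide stands apart as an anion.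

Now the open questions. How long are the two changing bonds at the saddle point? The reactant has C5-Br3 at 1.96 Å at the start of the path. The saddle point shows N8-C5 measuring 1.93 Å and C5-Br3 at 2.64 Å at the saddle. The product side has an N8-C5 distance of 1.51 Å at the product end of the path. How straight is the line through N8, C5 and Br3? The optimised structure shows an angle N8-C5-Br3 of 160° at the saddle.

For the next two questions, GFN2-xTB yielded both the charges and the Wiberg bond orders. What are the bond orders of the two changing bonds? The transition state has an N8-C5 bond order of 0.40 at the transition state beside a C5-Br3 bond order of 0.38. Which partner gives electrons? The substrate has given up charge at the saddle point, and the allyl bromide has taken up charge at the saddle point.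

That brings us back to your question about the height. Both energies and geometries come from a neural network potential, OrbMol v2. Here the zero is the partners' complex, in gas-phase electronic energy, unless said otherwise. For this step, the calculation arrives at a barrier that comes to 36.8 kcal/mol. The path was followed from a single initial conformer. The potential was built to copy ωB97M-V/def2-TZVPD.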